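The forecaster saw two drawn reactants, one drawn product and the list of bonds that change; it saw no length, no bond order and no energy. The reactants are `[H]/[N:6]=[CH:7]\N` and `C/[CH:3]=[CH:8]\[CH2:2]C`, and the product is `C[CH:3]([CH:7](N)[NH2:6])/[CH:8]=[CH:2]\C`. In the nitrogen-bearing reactant N6 is drawn with a double bond to C7, and C7 also carries an amino group. In the alkene C3 and C8 share the double bond, and C2 is the methylene carbon next to C8; H2 is one of its hydrogens. Set beside the product, these drawings show what has to change. C7-C3 forms. N6-H2 forms. C2-H2 breaks. C3-C8 drops to a single bond, C8-C2 rises to a double bond, and C7-N6 drops to a single bond. The reacting atoms C2, H2, N6, C7, C3 and C8 make up a ring of six atoms at the transition state.

The forecaster reasoned about the barrier from the nature of the two partners. It thought the carbon-nitrogen double bond a poor acceptor, because an amino group on the carbon should make it electron-rich and no withdrawing group is there to help. The forecaster judged the alkene, with only alkyl groups on it, to be a reasonable donor of hydrogen but no especially reactive partner. It reasoned that the interaction of the two would be weak and that the transition state would be reached only after considerable distortion of both. Attraction between the partners was expected to take a little off the barrier. On the geometry, the forecaster pictured a hydrogen roughly in the middle of its transfer, with the bond from C2 to H2 stretched but not yet broken. The new carbon-carbon bond was expected to be still well above its final length. The forecaster thought the reaction roughly thermoneutral, since a carbon-hydrogen bond and a carbon-nitrogen pi bond would be traded for a nitrogen-hydrogen bond and a carbon-carbon sigma bond. The forecaster concluded that the transition state should therefore be central.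

The RGD1 data set reports no path followed from this saddle point at a DFT level; it assigned the saddle point to this reaction with a trained classifier. The saddle point and the energies are the set's: electronic energies at B3LYP-D3/TZVP in the gas phase, each side as the set optimised it, each molecule on its own. Ours, at B3LYP-D3(BJ)/def2-SVP on the set's geometries, are the bond orders (Wiberg, IAO basis) and the IAO charges.

The geometry comes before the energies, and the carbon-carbon contact is the place to begin. The optimised saddle point has a C7-C3 distance of 2.56 Å at the transition state. On this contact, the forecast of 2.15 Å for C7-C3 was 0.41 Å too short. The next question is where H2 sits between its two neighbours. On the carbon side the calculation finds a C2-H2 distance of 1.60 Å; the forecast of 1.35 Å for C2-H2 was 0.25 Å too short. Toward nitrogen the saddle point shows an N6-H2 distance of 1.16 Å.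

The bond orders describe the same picture in another measure. For the two bonds that form, the bond order of N6-H2 at the transition state, 0.62, is larger than that of C7-C3, 0.23. The breaking bond keeps a C2-H2 bond order of 0.26 at the transition state. Around the carbon part of the ring the analysis gives a C3-C8 bond order of 1.53 and a C8-C2 bond order of 1.36, and on the other partner a C7-N6 bond order of 1.40. Expressed as shares of the change between reactant and product, C7-C3 stands at 25% of its change in bond order, while N6-H2 stands at 67% of its change in bond order. For the bond to carbon, C2-H2 stands at 73% of its change in bond order. At the transition state, N6-H2 is further along than C7-C3, and at the transition state, C7-C3 is less advanced than C2-H2. The spread among the changing bonds is condensed in a synchronicity of 0.72 at the transition state. Averaging is what locates the saddle point between the two sides: the three forming and breaking bonds have made 55% of their change in bond order on average at the transition state. As to that location, the blind forecast that the transition state would be central holds: the saddle point is central.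

The energies remain. Between reactants and product the data set has a -7.7 kcal/mol reaction energy. At this level, measured from the separate reactants, the reaction is more exothermic than the forecaster's guess of roughly thermoneutral. The back reaction faces a reverse barrier of 46.2 kcal/mol above the product. In the forward direction the saddle point stands at a barrier of 38.5 kcal/mol above the separate reactants. The blind forecast of 36.0 kcal/mol for the barrier was 2.5 kcal/mol too low.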